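`FC(F)[C:2]#[N+:8][S-:6].CO[C:3]1=[CH:4]CCC1=O`

Let's begin with what you can read off the two partners, atom by atom. In the first molecule, C2 carries a difluoromethyl group and is joined by a triple bond to N8. N8 bears a formal positive charge, and S6, bonded to N8 at the end of the chain, bears a formal negative charge. The second molecule is a cyclic ketone with a five-membered ring. In it, C3 carries a methoxy group and is bonded directly to the ketone carbon, while C4, its partner in the ring double bond, carries one hydrogen and is bonded to a ring methylene. Here is the reaction as drawn: `FC(F)[C:2]#[N+:8][S-:6].CO[C:3]1=[CH:4]CCC1=O>>CO[C@@:3]12C(=O)CC[C@@H:4]1[C:2](C(F)F)=[N:8][S:6]2`.

Which ends meet? You have a chain of three atoms with C2 and S6 as its termini, and a double bond with C3 and C4 as its ends. In the product as drawn, C2 is bonded to C4 and S6 is bonded to C3. So two bonds form in this one step: C2-C4 forms and S6-C3 forms.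

What becomes of the multiple bonds? The triple bond C2-N8 becomes a double bond, and C4-C3 drops to a single bond. The nitrogen-sulfur bond stays in place, and the product as drawn has no formal charges. No atom leaves and no hydrogen moves.

What ring do you get? Count round it: C3, C4, C2, N8, S6, which makes five atoms, fused to the original carbon ring. C3 now holds the methoxy group, S6, the ketone carbon and C4. C4 holds one hydrogen, C2, C3 and the ring methylene. Both are stereocentres as drawn. The difluoromethyl group stays on C2, and the ketone and the methoxy group come through untouched.

How high is the pass to this ring? Energies are electronic, at B3LYP-D3(BJ)/def2-SVP; the barrier is counted from the complex of the two partners; each number in a solvent rests on single points at the gas-phase geometries and is set against the gas phase; 0.5 kcal/mol or less counts as about the same. The calculation finds a barrier of 3.1 kcal/mol in the gas phase for this step. In acetonitrile the conductor-like model raises the barrier by 1.3 kcal/mol and SMD raises it by 1.6 kcal/mol. In toluene the conductor-like model raises the barrier by 0.7 kcal/mol and SMD raises it by 1.0 kcal/mol. Of the two solvents in the conductor-like model, acetonitrile gives the higher barrier, by 0.6 kcal/mol. Charges are IAO charges. The labelled atoms, as drawn, are C2, N8 and S6 of the chain and C3 and C4 of the ring double bond; at them C2-C4 and S6-C3 form, C2-N8 becomes a double bond, and C4-C3 drops to a single bond. At the transition state the labelled atoms bear about as much charge, signs aside, as at the reactant end of the path. In every 100 steps computed alike whose labelled atoms bear about as much charge, signs aside, at the transition state, acetonitrile in the conductor-like model lowers the barrier in 48, raises it in 17 and leaves it about the same in 35: this step belongs to the 17 with the higher barrier; in SMD acetonitrile raises this step's barrier.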